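`C[C:4]1(C)[CH:3]=[CH:6][CH:1]=[C:7](c2ccco2)[S:8]1`

Notes to self on this thiopyran step. Two methyl groups sit on C4, the saturated ring carbon bonded to S8, and a furan ring sits on C7, the other ring carbon bonded to S8. C3, C6 and C1 each carry a single hydrogen. The step as drawn: `C[C:4]1(C)[CH:3]=[CH:6][CH:1]=[C:7](c2ccco2)[S:8]1>>C[C:4](C)=[CH:3]/[CH:6]=[CH:1]\[C:7](c1ccco1)=[S:8]`.

As drawn, from left to right, this step is a six-electron ring opening of a 2H-thiopyran, in which the bond from sulfur to the saturated ring carbon breaks, to an open-chain thiocarbonyl compound with a cis middle double bond.

Reading the drawing bond by bond: S8-C4 breaks. C3-C6 drops to a single bond, and C1-C7 drops to a single bond. S8-C7 rises to a double bond, C4-C3 rises to a double bond, and C6-C1 rises to a double bond.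

How high should this go, and where should it end? The forecaster expected the two methyl groups on C4 to favour opening and to bring down both the barrier and the product energy. It thought the furan ring on C7 would conjugate with the new thione group and stabilise the open form. The forecaster reasoned that the thiocarbonyl group was a weak double bond, so converting the cyclic thioether into a thione should cost energy. The open thioketone should lie above the ring, though less so than in a bare case. The forecaster expected the barrier to stand somewhat above the reaction energy, with the cost of forming the thione partly felt at the transition state.

Now the energies. The setting, unless another is named: electronic energy, ωB97M-V/def2-TZVP//B3LYP-D3(BJ)/def2-SVP, the gas phase, with a barrier measured from the reactant at its lowest located minimum.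

The climb to the saddle point comes out as a barrier of 31.5 kcal/mol in electronic energy above the reactant at its lowest located minimum at ωB97M-V/def2-TZVP//B3LYP-D3(BJ)/def2-SVP in the gas phase. The blind forecast of 31.0 kcal/mol for the barrier in electronic energy above the reactant at its lowest located minimum at ωB97M-V/def2-TZVP//B3LYP-D3(BJ)/def2-SVP in the gas phase proved 0.5 kcal/mol too low, which counts as a hit.

Where does the count start? Besides the lowest minimum of the ring, the path has a reactant end of its own. Counting from there gives a barrier of 31.5 kcal/mol in electronic energy above the minimum at the reactant end of the path at ωB97M-V/def2-TZVP//B3LYP-D3(BJ)/def2-SVP in the gas phase.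

Next, the same structures at other levels. Level after level on the same structures (the saddle point and the minima on both sides, from B3LYP-D3(BJ)/def2-SVP), the barrier in electronic energy above the reactant at its lowest located minimum in the gas phase reads 23.1 kcal/mol at B3LYP-D3(BJ)/def2-SVP, 22.3 kcal/mol at B3LYP-D3(BJ)/6-31G(d), 27.2 kcal/mol at PBE0-D3(BJ)/def2-SVP, 28.8 kcal/mol at ωB97X-D/6-311+G(d,p) and 31.5 kcal/mol at ωB97M-V/def2-TZVP. Set against the level of the geometries, from B3LYP-D3(BJ)/def2-SVP to B3LYP-D3(BJ)/6-31G(d)//B3LYP-D3(BJ)/def2-SVP the barrier, counted from the reactant at its lowest located minimum, moves by 0.8 kcal/mol: the two values count as about the same; both barriers are in electronic energy in the gas phase. For the next level in the comparison, from B3LYP-D3(BJ)/def2-SVP to PBE0-D3(BJ)/def2-SVP//B3LYP-D3(BJ)/def2-SVP the barrier, counted from the reactant at its lowest located minimum, rises by 4.1 kcal/mol; both barriers are in electronic energy in the gas phase. The remaining comparison reads differently again: from B3LYP-D3(BJ)/def2-SVP to ωB97X-D/6-311+G(d,p)//B3LYP-D3(BJ)/def2-SVP the barrier, counted from the reactant at its lowest located minimum, rises by 5.7 kcal/mol; both barriers are in electronic energy in the gas phase.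

Last, where the step leads. The path closes on a 22.5 kcal/mol reaction energy in electronic energy between the minima at the two ends of the path at ωB97M-V/def2-TZVP//B3LYP-D3(BJ)/def2-SVP in the gas phase. The calculation also has a 16.2 kcal/mol reaction energy in electronic energy between the minima at the two ends of the path at B3LYP-D3(BJ)/def2-SVP in the gas phase. The step ends with an 18.8 kcal/mol reaction energy in electronic energy between the reactant and the product, each at its lowest located minimum at ωB97M-V/def2-TZVP//B3LYP-D3(BJ)/def2-SVP in the gas phase. On the energy of the open form: the blind forecast of 12.0 kcal/mol for the reaction energy in electronic energy between the reactant and the product, each at its lowest located minimum at ωB97M-V/def2-TZVP//B3LYP-D3(BJ)/def2-SVP in the gas phase proved 6.8 kcal/mol too low.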